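`FC(F)(F)[C:7]([O:6][C@@H:4](c1ccoc1)[CH:2]=[CH2:3])=[NH:1]`

C7 carries a trifluoromethyl group, a single bond to O6 and a double bond to N1, which bears one hydrogen. O6 is joined to C4, a stereocentre that carries a furan ring, one hydrogen and a vinyl group made of C2 and its methylene end C3. The reaction as drawn is `FC(F)(F)[C:7]([O:6][C@@H:4](c1ccoc1)[CH:2]=[CH2:3])=[NH:1]>>FC(F)(F)[C:7](=[O:6])[NH:1][CH2:3]/[CH:2]=[CH:4]\c1ccoc1`. The step drawn here, read from left to right, is a [3,3]-sigmatropic rearrangement of an allylic imidate to an amide (the Overman type). In the drawing, N1-C3 forms and O6-C4 breaks. C7-O6 rises to a double bond, and N1-C7 drops to a single bond. C4-C2 rises to a double bond, and C2-C3 drops to a single bond. The furan ring stays on C4, and the trifluoromethyl group stays on C7. The reacting atoms N1, C7, O6, C4, C2 and C3 form a ring of six atoms, a chair at the transition state.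

The forecaster reasoned that the trifluoromethyl group on C7 would withdraw electrons from that carbon. The furan ring on C4 should stabilise positive character at C4 during the cleavage of O6-C4. The forecaster concluded that both effects would push the step toward an ion-pair-like transition state and that O6-C4 would change before N1-C3. One stage was expected all the same, through a single transition state with no intermediate. The forecaster argued that a stabilised allyl-cation-like fragment and a good leaving group should lower the barrier. The change from imidate to amide should release much energy, and the forecaster inferred that the transition state would be early.

Unless something else is named, barriers are counted from the minimum at the reactant end of the path and given in electronic energy, in the gas phase, at B3LYP-D3(BJ)/def2-SVP. Throughout, by bond order is meant the Wiberg bond order in the IAO basis. Where does the transition state lie? The transition state is reached at 42% of the stretch of the path in which the bonds change. On its position, the blind forecast that the transition state would be early does not hold: at the transition state the two forming and breaking bonds stand, on average, at 44% of their change in bond order; under 40% counts as early and over 60% as late, so it is central; the per cent of the stretch measures something else, the place on the way.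

How high does the path climb? The calculation gives a barrier of 35.1 kcal/mol in electronic energy above the minimum at the reactant end of the path at ωB97M-V/def2-TZVP//B3LYP-D3(BJ)/def2-SVP in the gas phase. The path's own profile has a barrier of 27.8 kcal/mol in electronic energy above the minimum at the reactant end of the path at B3LYP-D3(BJ)/def2-SVP in the gas phase. The blind forecast of 25.0 kcal/mol for the barrier in electronic energy above the minimum at the reactant end of the path at B3LYP-D3(BJ)/def2-SVP in the gas phase came out 2.8 kcal/mol too low.

The two bonds to look at here are N1-C3 and O6-C4. 50% of the way along the stretch of the path in which the bonds change, the electronic energy at B3LYP-D3(BJ)/def2-SVP in the gas phase lies 27.5 kcal/mol above the minimum at the reactant end of the path; N1-C3 measures 2.26 Å (bond order 0.31), O6-C4 measures 2.14 Å (0.23).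

Do these two bonds change together or one after the other? O6-C4 is half changed at 31% of the stretch of the path in which the bonds change, and N1-C3 is half changed at 63% of that stretch. At the transition state, O6-C4 is further along than N1-C3. As for the sequence, the blind forecast that O6-C4 would change before N1-C3 along the path holds: along the path N1-C3 lags behind O6-C4. The forecast that the path would run in one stage holds: along the path the bonds change in one stage.

Further along the path, the atoms to watch are still N1, C3, O6 and C4. 97% of the way along the stretch of the path in which the bonds change, the electronic energy at B3LYP-D3(BJ)/def2-SVP in the gas phase lies 2.3 kcal/mol above the minimum at the reactant end of the path; N1-C3 measures 1.57 Å (bond order 0.89), O6-C4 measures 2.51 Å (0.02). The point at 97% of that stretch is not the path's end: its energy stands 24.2 kcal/mol above the minimum at the product end of the path. The whole step has a reaction energy that comes to -21.9 kcal/mol in electronic energy between the minima at the two ends of the path at B3LYP-D3(BJ)/def2-SVP in the gas phase.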